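`C[C:7]#[N+:8][CH-:2][C:4](Oc1ccccc1)=[CH2:1]>>C[C:7]1=[N:8][CH:2]=[C:4](Oc2ccccc2)[CH2:1]1`

`C[Si](C)(C)C[C:4](=[CH2:1])[CH-:2][N+:8]#[C:7]C>>C[Si](C)(C)C[C:4]1=[CH:2][N:8]=[C:7](C)[CH2:1]1`

The pair shown is made of two reactions of a single class: each time, from left to right as drawn, a 1,5-electrocyclisation of a C-vinyl nitrile ylide.

Same reacting chain in the phenoxy member and the (trimethylsilyl)methyl member, and the same labels. On the left-hand side of each stands an open chain: C7, carrying a methyl group, is triple-bonded to N8, N8 is bonded to C2, C2 to C4, and C4 is double-bonded to the terminal methylene carbon C1. N8 carries a formal plus charge and C2, with one hydrogen, a formal minus charge. On the right-hand side of each stands a neutral five-membered ring with one nitrogen in it. Drawn changes, told once for both members: C7-C1 forms and closes the ring. C2-C4 rises to a double bond. C4-C1 drops to a single bond. C7-N8 is triple on the left-hand side and double on the right-hand side. No bond is gone outright: every pair of atoms bonded on the left-hand side is still bonded on the right-hand side. The one changed group is the substituent on C4. In the phenoxy member its oxygen is bonded directly to C4; in the (trimethylsilyl)methyl member its methylene carbon is, with the silicon on that carbon. On both sides the group sits on C4, an atom whose own bonds change, and C4 is next to C1, one end of the new bond.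

The four reaction energies are computed at B3LYP-D3(BJ)/def2-SVP for the gas phase; either member's reaction energy is a difference between the reactant and the product, each at its lowest located minimum: right-hand side less left-hand side; reaction energies are ranked with their signs, the more negative being the lower, and not ranked at 1.0 kcal/mol or less apart; structures are not part of the comparison: reactants and products are those of B3LYP-D3(BJ)/def2-SVP, and so are the harmonic frequencies; free energy is meant at 298.15 K, with each molecule as an ideal gas at 1 atm.

The phenoxy member has a reaction energy of -38.9 kcal/mol in electronic energy, the (trimethylsilyl)methyl member one of -39.6 kcal/mol, 0.7 kcal/mol from each other: no lower member is named.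

Taken in free energy, the reaction energy is -34.8 kcal/mol in the phenoxy member's case and -37.0 kcal/mol in the (trimethylsilyl)methyl member's; the two differ by 2.2 kcal/mol, with the (trimethylsilyl)methyl member the lower.

On paper, the (trimethylsilyl)methyl member's reaction forwards and the phenoxy member's backwards add up to an exchange, whose energy is the (trimethylsilyl)methyl member's reaction energy less the phenoxy member's.

From electronic energy to free energy, +4.1 kcal/mol is the shift of the phenoxy member's reaction energy and +2.6 kcal/mol that of the (trimethylsilyl)methyl member's: the difference goes from -0.7 kcal/mol to -2.2 kcal/mol, a change of 1.5 kcal/mol.

The count for this class covers 112 pairs built from 98 reactions: 0.6 kcal/mol is the median size of a difference's change, 3.9 kcal/mol that of a reaction energy's shift; in eight pairs out of ten the change is 1.1 kcal/mol or less; ranking is possible in electronic energy for 81 pairs: in free energy the ranking comes out the same in 78, opposite in none, too close to call in 3; this pair is one of the pairs counted for the class.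

If a further pair from the class is to be judged, carry the difference in electronic energy over unchanged; eight times out of ten the difference in free energy lies within 1.1 kcal/mol of that; of the 81 ranked pairs the ranking survives in 78; single reaction energies are shifted at least twice as much, 3.9 kcal/mol against 0.6 kcal/mol in the median; the 1.1 kcal/mol reflects how the differences scatter, not how accurate the harmonic treatment is.

In this pair the difference changes by 1.5 kcal/mol, outside the rule's 1.1 kcal/mol; in electronic energy no lower member can be named, while in free energy the (trimethylsilyl)methyl member lies lower.

How often such an estimate holds was counted on some computed cases of the class; for further cases it may hold less often.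

B3LYP-D3(BJ)/def2-SVP puts the electronic reaction energies too high: on the same geometries ωB97M-V/def2-TZVP gives -47.1 kcal/mol for the phenoxy member and -48.5 kcal/mol for the (trimethylsilyl)methyl member.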